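`C/[N:4]=[N+:8](\C)[N-:2]C(=O)C(F)(F)F.[CH:5]#[CH:9]>>C[N:4]1[N:8](C)[N:2](C(=O)C(F)(F)F)[CH:9]=[CH:5]1`

`CC(C)[N-:2]/[N+:8](C)=[N:4]/C.[CH:5]#[CH:9]>>CC(C)[N:2]1[N:8](C)[N:4](C)[CH:5]=[CH:9]1`

Taken from left to right as drawn, the one reaction is a 1,3-dipolar cycloaddition of an azimine to an alkyne and so is the other.

One change between the two: the group on N2, trifluoroacetyl in the trifluoroacetyl member, isopropyl in the isopropyl member. Left-hand side, each member: an open chain of three nitrogens, N4, N8, N2 in that order, plus the alkyne, with C5 and C9 joined by a triple bond and a hydrogen on each carbon. N4 and N8 carry a methyl group each; N8 has the formal plus charge, N2 the formal minus charge. Right-hand side, each member: one molecule, a five-membered ring running N4, N8, N2, C9, C5 and back to N4, with no formal charges. Two bonds form, N4-C5 and N2-C9, in both members. No bond breaks as drawn. N4-N8, double on the left, drops to a single bond. C5-C9, triple on the left, is a double bond on the right. Now the changed group: on both sides it sits directly on N2, one of the atoms whose bonds change. On the left N2 is the chain end; on the right it is the ring atom bonded to N8 and C9. The trifluoroacetyl group is attached through its carbonyl carbon, the isopropyl group through its central carbon.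

Lower means further towards the negative; at 1.0 kcal/mol or less apart, two reaction energies are too close to call; a reaction energy is, for both members, the difference between the separate, relaxed molecules of the two sides, left-hand side subtracted from right-hand side; only the level changes; the reaction energies stay electronic and in the gas phase; reactants and products keep the structures optimised at B3LYP-D3(BJ)/def2-SVP, at whichever level their energy is computed.

At B3LYP-D3(BJ)/def2-SVP the trifluoroacetyl member shows a reaction energy of -64.6 kcal/mol, the isopropyl member one of -57.0 kcal/mol: the trifluoroacetyl member is lower in reaction energy by 7.6 kcal/mol.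

At B3LYP-D3(BJ)/def2-TZVP the reaction energy of the trifluoroacetyl member is -55.1 kcal/mol and that of the isopropyl member -48.9 kcal/mol; the two differ by 6.2 kcal/mol, with the trifluoroacetyl member the lower.

The difference, the isopropyl member's reaction energy less the trifluoroacetyl member's, is what a formal exchange would cost or give: the isopropyl member's reaction forwards together with the trifluoroacetyl member's backwards.

As the level changes, the trifluoroacetyl member's reaction energy shifts by +9.5 kcal/mol, the isopropyl member's by +8.1 kcal/mol: the difference goes from +7.6 kcal/mol to +6.2 kcal/mol, a change of 1.4 kcal/mol.

In this class, where 570 pairs of 377 reactions are counted, signs aside, the median is 9.5 kcal/mol for a reaction energy's shift and 1.1 kcal/mol for a difference's change, and 1.8 kcal/mol bounds the change in eight pairs out of ten; a lower member is named at B3LYP-D3(BJ)/def2-SVP in 447 pairs; at B3LYP-D3(BJ)/def2-TZVP that member stays lower in 411, gives way in none, and the call is too close in 36; that count includes this pair.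

In the case of one more pair from this class, the difference at B3LYP-D3(BJ)/def2-SVP is kept as the estimate at B3LYP-D3(BJ)/def2-TZVP, with 1.8 kcal/mol either way covering eight cases out of ten; the ranking is kept in 411 of 447 ranked pairs; one reaction energy alone shifts by 9.5 kcal/mol in the median, at least double the 1.1 kcal/mol of a difference; the 1.8 kcal/mol reflects how the differences scatter, not how accurate either level is.

In this pair the difference changes by 1.4 kcal/mol, within the rule's 1.8 kcal/mol; at B3LYP-D3(BJ)/def2-SVP as at B3LYP-D3(BJ)/def2-TZVP, the lower reaction energy belongs to the trifluoroacetyl member.

How often such an estimate holds was counted on some computed cases of the class; for further cases it may hold less often.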